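`O=[C:5]=[CH:2]Cl.COc1ccccc1[CH:4]=[O:1]>>COc1ccccc1[C@H:4]1[C@@H:2](Cl)[C:5](=O)[O:1]1`

`O=[C:5]=[CH:2]Br.COc1ccccc1[CH:4]=[O:1]>>COc1ccccc1[C@H:4]1[C@@H:2](Br)[C:5](=O)[O:1]1`

Each of the two reactions drawn here, read from left to right, is a [2+2] cycloaddition of a ketene with a carbonyl compound to a beta-lactone.

The chloro member and the bromo member share one carbonyl partner, an aromatic aldehyde: a benzene ring bearing a formyl group and, on the neighbouring ring carbon, a methoxy group. C4 is the formyl carbon and O1 its oxygen. The ketene partner in each member is a cumulated chain in which C5, the central carbon, is doubly bonded to its own oxygen and to C2, the terminal carbon, which carries one hydrogen. In both members a new bond C2-C4 forms between the ketene terminus and the formyl carbon, and a new bond C5-O1 forms between the central ketene carbon and the formyl oxygen. C2-C5 drops to a single bond, and C4-O1 drops to a single bond. The one group changed is the halogen: chlorine in the chloro member, bromine in the bromo member. It sits on C2, an atom that gains a bond. Each product is a beta-lactone, a four-membered ring of three carbons and one oxygen. In that ring C5 keeps its outer oxygen as a carbonyl group, C2 bears the halogen and C4 bears the methoxyphenyl group; C2 and C4 are drawn as stereocentres.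

Both members' barriers are counted from the separated molecules; a gap is called only where it is larger than 1.0 kcal/mol; the numbers compared are electronic energies at B3LYP-D3(BJ)/def2-SVP; the geometries come from the gas phase for both media. In the gas phase the barrier is 10.3 kcal/mol for the chloro member and 11.8 kcal/mol for the bromo member; the gap is 1.5 kcal/mol, and the lower barrier is the chloro member's. In a conductor-like polarizable continuum model of acetonitrile, the chloro member has a barrier of 9.7 kcal/mol and the bromo member one of 11.2 kcal/mol; between the two lies a gap of 1.5 kcal/mol, the chloro member being the lower. From the gas phase to the conductor-like model of acetonitrile the chloro member's barrier moves by -0.6 kcal/mol and the bromo member's by -0.6 kcal/mol: taken as the bromo member's barrier less the chloro member's, the gap is +1.5 kcal/mol before the change and after, the same to the tenth. With 455 pairs of 355 reactions of this class counted, barriers move by 0.9 kcal/mol in the median, gaps by 0.7 kcal/mol, each taken without its sign; in eight of ten pairs the gap moves by 1.5 kcal/mol at most; counted over the 332 pairs whose gap is called in the gas phase: the same order in the conductor-like model of acetonitrile in 306, the other order in 5, too close to call in 21; this pair is one of those counted. When a further pair of the class is taken up, the gap in the gas phase stands for the gap in the conductor-like model of acetonitrile, give or take 1.5 kcal/mol in eight cases of ten; against a gap's 0.7 kcal/mol, a barrier's own median move is 0.9 kcal/mol: more, but not twice as much; none of these numbers says how accurate the continuum model is. Worked on this pair: a move of 0.0 kcal/mol, within the allowance of 1.5 kcal/mol; the chloro member has the lower barrier in the gas phase and in the conductor-like model of acetonitrile alike: the order holds.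

How often such an estimate holds was counted on some computed cases of the class; for further cases it may hold less often.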